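A: Which shape of the six-atom ring gives this rearrangement the lower barrier, the boat or the chair?

B: Start with the molecule. What is bonded to what in `CCC/[CH:4]=[CH:3]/[CH2:1][O:8][C:5](C)=[CH2:6]`?

A: O8 carries two carbons. On one side stands C5, which also holds a methyl group and a double bond to the methylene carbon C6. On the other side stands C1, a methylene bonded to C3, and C3 is double-bonded to C4, which bears a propyl chain. Along the chain the atoms run C6, C5, O8, C1, C3, C4. The two ends, C6 and C4, are each a carbon of a double bond.

B: Which bonds change?

A: The whole step is `CCC/[CH:4]=[CH:3]/[CH2:1][O:8][C:5](C)=[CH2:6]>>CCC[C@@H:4]([CH2:6][C:5](C)=[O:8])[CH:3]=[CH2:1]`. C6-C4 forms and O8-C1 breaks. C5-O8 rises to a double bond and C1-C3 rises to a double bond. C6-C5 drops to a single bond and C3-C4 drops to a single bond.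

B: Where is the fork, then? Do the two paths make different bonds?

A: The same bonds change on both paths. The paths go by name, boat and chair, for the shape of the ring of six reacting atoms at each transition state. The boat path ends in `[CH2:1]=[CH:3][C@@H:4](CCC)[CH2:6][C:5](C)=[O:8]` and the chair path in `[CH2:1]=[CH:3][C@H:4](CCC)[CH2:6][C:5](C)=[O:8]`. Those two drawings are mirror images, but the configuration drawn at C4 is arbitrary: the reactant is achiral, so each path gives both enantiomers.

B: What is open, then? How high is each barrier, and what separates the two transition states?

A: Take the bonds to begin with. By bond order is meant the Wiberg bond order in the IAO basis, by charge the IAO charge, at B3LYP-D3(BJ)/def2-SVP.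

B: Of the bond being made and the bond being broken, which has come further in the boat?

A: O8-C1 is further along than C6-C4 at the boat transition state.

B: And in the chair?

A: At the chair transition state, C6-C4 is less advanced than O8-C1.

B: Where do the transition states stand along their paths?

A: In the calculation, the transition state is central in both paths.

B: Both paths start from the same reactant. How high is each barrier?

A: For the convention, energies are given in electronic energy at ωB97M-V/def2-TZVP//B3LYP-D3(BJ)/def2-SVP in the gas phase, unless something else is named, and a barrier is counted from the reactant at its lowest located minimum. Computed side by side, from the boat path to the chair path the barrier in electronic energy above the reactant at its lowest located minimum at ωB97M-V/def2-TZVP//B3LYP-D3(BJ)/def2-SVP in the gas phase goes down by 3.5 kcal/mol, from 35.6 kcal/mol to 32.1 kcal/mol. The chair path is favoured over the boat path, of the paths computed.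

B: Do the two transition states differ in the shares of bond change, or in the charges at C6, O8, C1 and C4?

A: The two paths are about the same in the share of its change in bond order that C6-C4 has made, the share of its change in bond order that O8-C1 has made, the charge on C6, the charge on O8, the charge on C1 and the charge on C4, all at the transition state.

B: What about the two ends of the paths? The reactant is common, and so is the racemic product. What reaction energy does each path have?

A: For the overall step, the reaction energy in electronic energy between the separate, relaxed molecules of the two sides at ωB97M-V/def2-TZVP//B3LYP-D3(BJ)/def2-SVP in the gas phase on the boat path, -18.7 kcal/mol, and that on the chair path, -18.7 kcal/mol, are about the same.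

B: One last question. What do the barriers come to at the level used for the geometries?

A: The barrier in electronic energy above the reactant at its lowest located minimum at B3LYP-D3(BJ)/def2-SVP in the gas phase on the chair path, 27.4 kcal/mol, is lower than that on the boat path, 29.9 kcal/mol.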